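How high is the barrier when one ring of a biaryl-type molecule has to swing past its partner? Let us work it out for a pair of molecules, reading the drawing first and the energy last. The neural network potential OrbMol v2 gave the energies and geometries. You start with the drawings, label by label.

Here is `[CH3:7][c:1]1[c:6](-[c:10]2[c:4](ccc(N3CCN(CC3)C)[cH:8]2)[NH:2]C(c2ccc(C#N)o2)=O)[cH:9]cs1`, molecule A. A central benzene ring carries a thiophene through the bond C6-C10, an amide nitrogen at C4, and a methylpiperazine ring on the carbon next to C8. The amide leads through its carbonyl to a furan ring with a cyano group.

Next comes `c1c[cH:12][c:14]([c:13](c1)C)-[n:19]1[c:16]2c(cccc2)n[c:15]1[NH:18]C(Nc1c(C(C)C)cccc1C(C)C)=O`, molecule B. A benzimidazole carries a benzene ring on its ring nitrogen, through the bond N19-C14. At C15 hangs a urea, whose far nitrogen holds a benzene ring with isopropyl groups on both flanks.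

The step, each time, is a biaryl-type turn through the plane. Look at the moving part in each drawing. Alike: a single bond between aromatic rings, with a methyl group on a ring and a nitrogen arm on its partner. Different: C6-C10 joins carbon to carbon, while N19-C14 joins a ring nitrogen to carbon.

Take molecule A first. What stands at the axis? Around C6-C10 of molecule A, C1 bears a methyl group, C9 bears a hydrogen, C4 bears a nitrogen substituent and C8 bears a hydrogen. Now swing the thiophene round and follow the atoms. Going through the plane brings C1 of molecule A past C8 and C9 past C4. How far does the turn go? At the saddle point the twist about C6-C10 of molecule A comes to 3°; it is about 65° before the turn and about 65° after the turn. At the saddle point the torsion angle C1-C6-C10-C4 of molecule A comes to 176°. Who meets whom on the way? On the edge where C1 of molecule A faces C8, the closest contact at the transition state is H7···H8 at 1.99 Å. There H7 belongs to the methyl group on C1, and H8 sits on C8. Where C9 of molecule A passes C4, the nearest approach is H9···H2 at 2.06 Å. Here H2 sits on the amide nitrogen N2, and H9 on C9. Does the axis itself respond? C6-C10 of molecule A goes from 1.48 Å before the turn to 1.50 Å at the saddle point and to 1.49 Å after the turn. The angle C9-C6-C10 of molecule A is 124° at all three points. And the amide arm, does it stay put? The group joined through C4-N2 of molecule A turns as well.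

Now molecule B, read the same way. Of the four atoms beside the axis of molecule B, C13 bears a methyl group, C12 bears a hydrogen, C15 bears a nitrogen substituent and C16 belongs to a fused ring. Which atoms pair up in the passage? At the transition state C15 of molecule B faces C12 and C16 faces C13. How far do the rings come together? The angle between the two ring planes of molecule B goes from about 70° before the turn to 12° in the transition structure and to about 80° after the turn. What sits nearest on that edge? Where C15 of molecule B passes C12, the nearest approach is N18···H12 at 2.03 Å. N18 is the urea nitrogen on C15, and H12 sits on C12.

With the drawings read, you can turn to the energies. The measure is gas-phase electronic energy, from the first minimum. The computation finds an 11.6 kcal/mol barrier for molecule A and a climb of 31.0 kcal/mol to the saddle point for molecule B. A single starting conformer stands behind each barrier. Where do the ends land? The end of molecule A lies at 0.4 kcal/mol against the start, which counts as level. The end of molecule B lies at 0.4 kcal/mol against the start, which counts as level. Set the pair side by side. Molecule B has the higher barrier, 19.4 kcal/mol above that of molecule A. Before you pin that gap on the axis alone, look again at the drawings: a thiophene and an amide in the first, a benzimidazole and a urea in the second. The molecules differ in more than the groups next to the axis. Keep the reach of the calculation in view too. A single way over the top was computed in each molecule, and others may exist. A last word on where the energies come from. The potential approximates ωB97M-V in def2-TZVPD.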